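`CC(C)C[N+:9](=[CH2:5])[CH-:6]/[CH:4]=[CH:7]\[CH3:8]`

Start with what sits around the reacting atoms. C5 is a methylene carbon joined by a double bond to N9. N9 also carries a branched four-carbon chain and C6, and the drawing puts a formal plus on N9 and a formal minus on C6. C6 is bonded to C4, C4 is double-bonded to C7, and C7 holds C8, a methyl group. So the atoms run C8, C7, C4, C6, N9, C5, with the hydrogen H8 on C8 at one end of that chain and the methylene carbon at the other.

The step as drawn is `CC(C)C[N+:9](=[CH2:5])[CH-:6]/[CH:4]=[CH:7]\[CH3:8]>>CC(C)C[N:9]([CH3:5])/[CH:6]=[CH:4]\[CH:7]=[CH2:8]`. As drawn, from left to right, this step is a [1,6] shift of hydrogen from a methyl group, cis to the dipole on the far carbon of the vinyl group, to the methylene end of a vinyl azomethine ylide, giving an N-methyl-1-aminodiene.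

Reading the two structures, H8-C8 breaks and H8-C5 forms. C8-C7 and C4-C6 each rise to a double bond, while C7-C4 and N9-C5 each drop to a single bond. The product carries no formal charges.

Two things are open for anyone planning around this step. How high is the barrier to moving H8 across? And if I read one barrier for it in a paper, how far does the number differ from level to level?

The saddle point and the minima on both sides were optimised at B3LYP-D3(BJ)/def2-SVP, and each other level here is a single point on those structures. Unless something else is named, barriers are counted from the reactant at its lowest located minimum and given in electronic energy, in the gas phase, at B3LYP-D3(BJ)/def2-SVP.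

Take the shifts one at a time, beginning with the dispersion term on its own. At B3LYP-D3(BJ)/def2-SVP, in electronic energy, the D3(BJ) dispersion term lowers the barrier, counted from the reactant at its lowest located minimum, by 2.4 kcal/mol. The next level swaps the functional and keeps the basis set. With B3LYP-D3(BJ)/def2-SVP as the reference, PBE0-D3(BJ)/def2-SVP//B3LYP-D3(BJ)/def2-SVP gives a barrier, counted from the reactant at its lowest located minimum, that is 1.7 kcal/mol lower, in electronic energy in the gas phase. The last level swaps both the functional and the basis set. With B3LYP-D3(BJ)/def2-SVP as the reference, ωB97M-V/def2-TZVP//B3LYP-D3(BJ)/def2-SVP gives a barrier, counted from the reactant at its lowest located minimum, that is 2.3 kcal/mol higher, in electronic energy in the gas phase.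

Now the barriers themselves, in the same order. The hydrogen shift has a barrier that comes to 6.3 kcal/mol above the reactant at its lowest located minimum, in electronic energy at B3LYP-D3(BJ)/def2-SVP in the gas phase. With the dispersion term left out, the step has a barrier that comes to 8.7 kcal/mol above the reactant at its lowest located minimum, in electronic energy at B3LYP/def2-SVP//B3LYP-D3(BJ)/def2-SVP in the gas phase. The next single point gives a barrier that comes to 4.6 kcal/mol above the reactant at its lowest located minimum, in electronic energy at PBE0-D3(BJ)/def2-SVP//B3LYP-D3(BJ)/def2-SVP in the gas phase. The last single point gives a barrier that comes to 8.6 kcal/mol above the reactant at its lowest located minimum, in electronic energy at ωB97M-V/def2-TZVP//B3LYP-D3(BJ)/def2-SVP in the gas phase.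

What separates the two ends of the step in energy? The calculation arrives at a reaction energy that comes to -22.0 kcal/mol between the reactant and the product, each at its lowest located minimum, in electronic energy at B3LYP-D3(BJ)/def2-SVP in the gas phase. With the dispersion term left out, the step has a reaction energy that comes to -21.6 kcal/mol between the reactant and the product, each at its lowest located minimum, in electronic energy at B3LYP/def2-SVP//B3LYP-D3(BJ)/def2-SVP in the gas phase. The next single point gives a reaction energy that comes to -22.3 kcal/mol between the reactant and the product, each at its lowest located minimum, in electronic energy at PBE0-D3(BJ)/def2-SVP//B3LYP-D3(BJ)/def2-SVP in the gas phase. The last single point gives a reaction energy that comes to -25.3 kcal/mol between the reactant and the product, each at its lowest located minimum, in electronic energy at ωB97M-V/def2-TZVP//B3LYP-D3(BJ)/def2-SVP in the gas phase.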